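`C[CH2:4][OH:1].N#CC[N:9]=[CH2:2]>>C[CH:4]=[O:1].N#CC[NH:9][CH3:2]`

`C[CH2:4][OH:1].CC(C)[N:9]=[CH2:2]>>C[CH:4]=[O:1].CC(C)[NH:9][CH3:2]`

Taken from left to right as drawn, the one reaction is an uncatalysed transfer of two hydrogens from an alcohol to an imine and so is the other.

Ethanol stands on the left-hand side of both the cyanomethyl member and the isopropyl member, and acetaldehyde stands on the right-hand side of both. The second molecule on the left-hand side of each member is an imine, with a methylene end, C2, double-bonded to N9; the second molecule on the right-hand side is a secondary amine. The right-hand side has two new bonds, H4-C2 and H1-N9, and two bonds of the left-hand side are lost, H4-C4 and O1-H1. C4-O1 rises to a double bond, and C2-N9 drops to a single bond. The one changed group sits directly on N9, on both sides of each reaction. In the cyanomethyl member, a methylene carbon on N9 carries the cyano group; in the isopropyl member, the carbon on N9 carries two methyl groups.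

Either member's reaction energy is a difference between the separate, relaxed molecules of the two sides: right-hand side less left-hand side; reactants and products keep the structures optimised at B3LYP-D3(BJ)/def2-SVP, at whichever level their energy is computed; the four reaction energies are electronic energies, computed for the gas phase; a difference of 1.0 kcal/mol or less is too close to call; above that, the lower reaction energy is the more negative or less positive one.

The cyanomethyl member's reaction energy at B3LYP-D3(BJ)/def2-SVP amounts to -12.2 kcal/mol, the isopropyl member's to -9.2 kcal/mol; the cyanomethyl member's reaction energy is the lower of the two, by 3.0 kcal/mol.

For the reaction energy at ωB97M-V/def2-TZVP the calculation returns -10.1 kcal/mol for the cyanomethyl member and -7.8 kcal/mol for the isopropyl member: the cyanomethyl member is lower in reaction energy by 2.3 kcal/mol.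

On paper, the isopropyl member's reaction forwards and the cyanomethyl member's backwards add up to an exchange, whose energy is the isopropyl member's reaction energy less the cyanomethyl member's.

As the level changes, the cyanomethyl member's reaction energy shifts by +2.1 kcal/mol, the isopropyl member's by +1.4 kcal/mol; the difference between the two changes by 0.7 kcal/mol, from +3.0 kcal/mol to +2.3 kcal/mol.

The count for this class covers 166 pairs built from 154 reactions: this change of level shifts a reaction energy by 1.7 kcal/mol and the difference within a pair by 0.7 kcal/mol, median sizes; in eight pairs out of ten the difference changes by at most 1.3 kcal/mol; a lower member can be named at B3LYP-D3(BJ)/def2-SVP in 111 pairs: at ωB97M-V/def2-TZVP the same member is lower in 106, the other in none, and the call is too close in 5; this pair was itself counted.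

In the case of one more pair from this class, take the difference as it stands at B3LYP-D3(BJ)/def2-SVP and use that value at ωB97M-V/def2-TZVP: eight pairs out of ten stay within 1.3 kcal/mol; the ranking is kept in 106 of 111 ranked pairs; one reaction energy alone shifts by 1.7 kcal/mol in the median, at least double the 0.7 kcal/mol of a difference; the counts compare one setting with the other and give no verdict on either level.

Carried over unchanged, this pair's difference would be off by 0.7 kcal/mol, within the 1.3 kcal/mol allowed; at B3LYP-D3(BJ)/def2-SVP as at ωB97M-V/def2-TZVP, the lower reaction energy belongs to the cyanomethyl member.

How often such an estimate holds was counted on some computed cases of the class; for further cases it may hold less often.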